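Let me start with the drawing. One partner is `[CH2:7]=[NH:8]`, with C7 double-bonded to N8. The other partner is `N[C:3](=O)[OH:1]` in the amino member and `C[C:3](=O)[OH:1]` in the methyl member. Each of these two carries a hydroxyl oxygen, O1, on C3. I write out the amino case: `[NH:8]=[CH2:7].N[C:3](=O)[OH:1]>>N[C:3](=O)[NH:8][CH2:7][OH:1]`. N8-C3 forms. C7-O1 forms. C3-O1 breaks. C7-N8 drops to a single bond. Two bonds form and one breaks. The atoms C3, O1, C7 and N8 make a ring of four atoms at the transition state. The one change is the group on C3, amino or methyl. That group sits directly on a reacting atom, and this atom gains one bond and gives up another.

What would one expect from the structures alone? The forecaster reasoned that the amino nitrogen would push electron density onto C3. That should leave C3 less electrophilic and should stabilise the planar reactant. The forecaster expected this conjugation to be largely switched off as C3 turned tetrahedral. It reasoned that the methyl member would have no such stabilisation to give up. The forecaster expected the methyl member to have the lower barrier and guessed a size for the gap.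

What follows is electronic energy at ωB97M-V/def2-TZVP on geometries from B3LYP-D3(BJ)/def2-SVP in the gas phase wherever nothing else is named, with each barrier counted from the complex of the two partners. The blind forecast that the methyl member would have the lower barrier holds: the barrier in electronic energy above the complex of the two partners at ωB97M-V/def2-TZVP//B3LYP-D3(BJ)/def2-SVP in the gas phase for the amino member, 61.8 kcal/mol, is higher than that for the methyl member, 53.2 kcal/mol. As for the size, the blind forecast of 3.0 kcal/mol for the gap by which the methyl member would lie below the other, both barriers taken in electronic energy above the complex of the two partners at ωB97M-V/def2-TZVP//B3LYP-D3(BJ)/def2-SVP in the gas phase, came out 5.6 kcal/mol too small. In the calculation, the barrier in electronic energy above the complex of the two partners at ωB97M-V/def2-TZVP//B3LYP-D3(BJ)/def2-SVP in the gas phase of the amino member lies 8.6 kcal/mol above that of the methyl member.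

Now the transition states, bond by bond. The group sits on C3. The bond to ask about next is N8-C3. N8-C3 at the transition state of the amino member, 1.59 Å, is shorter than that bond at the transition state of the methyl member, 1.75 Å. C3 also holds O1. I check C3-O1 now. C3-O1 at the transition state of the methyl member, 1.74 Å, is shorter than that bond at the transition state of the amino member, 1.85 Å. That leaves the bond that closes on C7. C7-O1 at the transition state of the amino member, 2.17 Å, is longer than that bond at the transition state of the methyl member, 1.99 Å.

Lengths are one measure. I want bond orders too. By bond order is meant the Wiberg bond order in the IAO basis, at B3LYP-D3(BJ)/def2-SVP. The mean share of their change in bond order that the three forming and breaking bonds have made at the transition state of the methyl member, 44%, is smaller than that at the transition state of the amino member, 50%. I rank the bonds within the amino member. At the transition state of the amino member, C7-O1 is less advanced than N8-C3, and C3-O1 is further along than C7-O1 at the transition state of the amino member. I turn to the methyl member. C3-O1 is further along than C7-O1 at the transition state of the methyl member.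

How evenly do the bonds change? The synchronicity at the transition state of the methyl member, 0.89, is larger than that at the transition state of the amino member, 0.78. Where does each saddle point sit on the path? The transition state is central in both members. Where does the step end? The reaction energy in electronic energy between the minima at the two ends of the path at ωB97M-V/def2-TZVP//B3LYP-D3(BJ)/def2-SVP in the gas phase for the amino member, -11.0 kcal/mol, is higher than that for the methyl member, -16.7 kcal/mol.

Does the C7-O1 distance at the transition state go along with the barrier here?

In this pair the lower barrier in electronic energy above the complex of the two partners at ωB97M-V/def2-TZVP//B3LYP-D3(BJ)/def2-SVP in the gas phase goes with the shorter C7-O1 distance at the transition state.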